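I begin at the reactant end, with two molecules and every bond as drawn. The step: `CC(C)[C:7]#[N+:1][O-:6].CN(C)C(=O)[C:5]#[N:3]>>CC(C)[c:7]1[n:1][o:6][c:5](C(=O)N(C)C)[n:3]1`.

As drawn, from left to right, this step is a 1,3-dipolar cycloaddition of a nitrile oxide to a cyano group.

I read the left side. C7 carries the isopropyl group and is triple-bonded to N1. N1 holds the positive formal charge. O6 holds the negative one, and it sits on N1. That is my first molecule, and its two charges cancel. Now the second molecule. C5 carries the dimethylamide group and is triple-bonded to N3. It has no formal charges.

I read the right side. The right side holds a ring of five atoms. I walk round it: C7, N1, O6, C5, N3, then back to C7. No formal charges remain there. The isopropyl group stays on C7. The dimethylamide group stays on C5.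

Two bonds must form: C7-N3 and O6-C5. I check the pairing. Carbon C7 meets nitrogen N3. Oxygen O6 meets carbon C5. Each new bond joins one end of the first molecule to one end of the second. C7-N1 and N3-C5 are the two triple bonds of the left side. Each stands in the ring on the right.

I commit to tracking C7-N3 and O6-C5 along the path. I fix my terms. Energies are given in electronic energy at B3LYP-D3(BJ)/def2-SVP in the gas phase and a barrier is counted from the complex of the two partners, unless something else is named. By bond order is meant the Wiberg bond order in the IAO basis, by charge the IAO charge.

I look at the gaps between C7 and N3, and between O6 and C5. In the calculation, once 2% of the stretch of the path in which the bonds change lies behind, the electronic energy at B3LYP-D3(BJ)/def2-SVP in the gas phase has come to 9.6 kcal/mol above the complex of the two partners; C7-N3 measures 2.38 Å (bond order 0.07), O6-C5 measures 2.50 Å (0.06).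

Where does the transition state lie? 33% of the stretch of the path in which the bonds change lies before the transition state. How high is it? The climb comes out as a 17.1 kcal/mol barrier in electronic energy above the complex of the two partners at B3LYP-D3(BJ)/def2-SVP in the gas phase. Beside it stands an 18.5 kcal/mol barrier in electronic energy above the complex of the two partners at ωB97M-V/def2-TZVP//B3LYP-D3(BJ)/def2-SVP in the gas phase.

How far have C7-N3 and O6-C5 come there, as a pair? The two forming bonds have made 24% of their change in bond order at the transition state, on average: by that measure (under 40% early, over 60% late) it is early; where it lies on the way, in per cent of the stretch, is another measure. The path runs in one stage.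

I return to C7-N3 and O6-C5. Along the computed path, once 99% of the stretch of the path in which the bonds change lies behind, the electronic energy at B3LYP-D3(BJ)/def2-SVP in the gas phase has come to 37.0 kcal/mol below the complex of the two partners; C7-N3 measures 1.41 Å (bond order 1.17), O6-C5 measures 1.44 Å (1.05).

The path goes on beyond the point at 99% of that stretch: the energy there is still 6.4 kcal/mol above the minimum at the product end of the path. The calculation gives a reaction energy that comes to -43.4 kcal/mol in electronic energy between the minima at the two ends of the path at B3LYP-D3(BJ)/def2-SVP in the gas phase.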